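In `N#C[C@H:7]1CN=C[NH:1]1>>N#C[C-:7]1CN=C[NH2+:1]1`, the bond to be made is N1-H7 and the bond to be broken is C7-H7. The steps classed with this one are steps that start from one molecule, taken from two public data sets and computed anew; they share one pattern of bonds with it: a hydrogen-nitrogen bond forms and a carbon-hydrogen bond breaks. Of a structure only the changing bonds, and which of them have an atom in common, decide on membership; 9 non-hydrogen atoms is the largest member's size.

What is the starting molecule? It is a five-membered ring of three carbons and two nitrogens, uncharged as drawn, with one carbon-nitrogen double bond. Going round from C7, the ring runs through a methylene group, the second nitrogen, a carbon bearing one hydrogen, and N1, which closes back onto C7. The double bond lies between the second nitrogen and that carbon.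

What sits at the reacting atoms? C7 is a stereocentre with four different neighbours: H7, a cyano group bonded through its carbon, the ring methylene group and N1. N1 bears one hydrogen of its own, apart from the former H7, and its other two neighbours are C7 and the ring carbon of the double bond. C7 and N1 are directly bonded, so the atoms that hold H7 in the two structures are ring neighbours.

What is new in the product? N1 now bears two hydrogens and a formal positive charge. C7 bears no hydrogen, has three neighbours and carries a formal negative charge, and it is a stereocentre no longer.

In this class one molecule passes through the saddle point; its barriers here are measured from the minimum at the reactant end of the path, at B3LYP-D3(BJ)/def2-SVP, gas phase, on that level's own geometries and harmonic frequencies. Zero-point energy is what a molecule's vibrations keep at absolute zero; a barrier takes in its change from starting point to saddle point. This step's barrier goes from 75.7 kcal/mol in electronic energy to 71.9 kcal/mol with zero-point energy: by -3.8 kcal/mol. Four in five of 197 counted steps of the class show a correction from -4.3 kcal/mol to -3.2 kcal/mol, median -3.7 kcal/mol; this step's correction lies inside that range. On a further step of the class take 3.7 kcal/mol off the electronic barrier and keep a margin of 0.6 kcal/mol: that held in at least four of five counted steps. What the median correction gives here, 72.0 kcal/mol, misses the computed 71.9 kcal/mol by 0.1 kcal/mol: inside the margin.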